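`CC(=O)c1cc[c:9]([O:7][C:2](C)=[S:1])cc1`

Which of the bonds C9-S1 and C9-O7 is made, and which is broken, in `CC(=O)c1cc[c:9]([O:7][C:2](C)=[S:1])cc1>>CC(=O)c1cc[c:9]([S:1][C:2](C)=[O:7])cc1`?

As drawn, from left to right, this step is a 1,3 shift of an aryl group from oxygen to sulfur in O-aryl thiono compounds. C9-S1 is the new bond on the product side, joining the ring carbon C9 to the sulfur S1. C9-O7 is lost.

What is the molecule on the left? It is a benzene ring with two groups para to each other. One is an acetyl group. The other stands on C9: the oxygen O7, which links the ring to C2, and C2 is double-bonded to the terminal sulfur S1.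

What is the molecule on the right? It is a thioester of the para-acetylphenyl group: S1 links C9 to C2, and C2 is double-bonded to the terminal oxygen O7.

What happens between C2 and its two heteroatoms? O7-C2 rises to a double bond, and C2-S1 drops to a single bond.

What else sits at the reacting atoms? C2 carries a methyl group on both sides of the arrow. C9 has two ring carbons as neighbours, each bearing a hydrogen.

Each reaction energy is taken between the reactant and the product, each at its lowest located minimum; the two levels differ in how the energy is computed, not in the structures: the geometries are those of B3LYP-D3(BJ)/def2-SVP; all energies are electronic energies in the gas phase. This step's reaction energy is -10.9 kcal/mol at B3LYP-D3(BJ)/def2-SVP and -13.2 kcal/mol at B3LYP-D3(BJ)/def2-TZVP; the shift is -2.3 kcal/mol. For this class (253 counted steps), the shift has its median at -2.4 kcal/mol; -2.9 kcal/mol to -2.2 kcal/mol holds eight of ten; not among those counted, this step lies inside that span. For a further step in this class, take 2.4 kcal/mol off the value at B3LYP-D3(BJ)/def2-SVP, and the result estimates that step's reaction energy at B3LYP-D3(BJ)/def2-TZVP, allowing 0.5 kcal/mol, that span's farthest reach from its median; that margin is on the change of level alone. Worked on this step, -10.9 kcal/mol less 2.4 kcal/mol makes -13.3 kcal/mol; the calculation at B3LYP-D3(BJ)/def2-TZVP has -13.2 kcal/mol; the difference, 0.1 kcal/mol, is inside the margin; taken over unchanged, the value at B3LYP-D3(BJ)/def2-SVP would lie 2.3 kcal/mol from the one at B3LYP-D3(BJ)/def2-TZVP.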